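The reactant end of the path, before any bond has started to change, holds the ketene `O=[C:9]=[CH2:3]` and the aldehyde `COC(=O)OC[CH:5]=[O:4]`; the product end holds `COC(=O)OC[C@@H:5]1[CH2:3][C:9](=O)[O:4]1`. As drawn, from left to right, this step is a [2+2] cycloaddition of a ketene with a carbonyl compound to a beta-lactone. In the ketene, C3 is a methylene end that carries two hydrogens and is joined by a double bond to C9. C9 carries no hydrogen: it has one double bond to C3 and a second double bond to an oxygen atom that bears no label. In the aldehyde, C5 carries one hydrogen and is joined by a double bond to O4. The remaining substituent on C5 is a methylene group, and this methylene group carries the oxygen of a methyl carbonate. That carbonate oxygen stands two bonds from C5, and the carbonate group is the one functional group of the molecule beside the aldehyde itself.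

Two bonds form in this step. C3-C5 is a new bond between the methylene end of the ketene and the aldehyde carbon. C9-O4 is a new bond between the carbonyl carbon of the ketene and the aldehyde oxygen. Two further bonds change their order: C3-C9 drops to a single bond, and C5-O4 drops to a single bond. No bond is drawn as broken. The product contains a four-membered ring of three carbons and one oxygen. Read around, this ring runs from C5 to C3, from C3 to C9, from C9 to O4 and from O4 back to C5. In the product, C3 is a ring methylene that still carries its two hydrogens. C9 is the carbonyl carbon of the lactone and keeps the unlabelled oxygen as its double-bonded partner. C5 carries its hydrogen, the methylene group of the side chain, C3 and O4; these are four different groups, and the product is drawn with one configuration at C5. The methyl carbonate and the methylene group that links it to C5 are drawn unchanged on both sides of the reaction.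

Energies are electronic, at B3LYP-D3(BJ)/def2-SVP in the gas phase, counted from the complex of the two partners; how far a bond has come means the share made of its change in Wiberg bond order between the path's two ends. 27.5 kcal/mol is the barrier, -26.0 kcal/mol the reaction energy. The saddle point has C3-C5 at 2.23 Å (bond order 0.39) and C9-O4 at 1.77 Å (bond order 0.45). 41%: so far, on the mean, the two forming bonds have come at the saddle point; over 342 steps of the class, computed alike, the median is 34%, and the middle eight tenths run from 29% to 41%: this step lies at the upper edge of that span, within a point of its end. Up to a reaction energy of -30.7 kcal/mol, their median, these steps make up the more downhill half, with saddle points at a median of 32%; the other half at 36%: 4 points apart, the more downhill half the less far along, but step by step the tie is weak (a correlation of +0.33 between reaction energy and progress; under +0.50): in this class the two halves do not part clearly; this step is of the less downhill half. Three classes computed alike, in the order of their median reaction energies, each with that median and with the median of how far the bonds have come at its saddle points: 57 steps of the kind a 1,3-dipolar cycloaddition of an azomethine imine to an alkyne: -58.7 kcal/mol, 24%; this step's own class, 342 steps: -30.7 kcal/mol, 34%; 34 steps of the kind a [2+2] cycloreversion of a beta-lactam to an alkene and an isocyanate: +13.8 kcal/mol, 66%. A next step of this step's class has 7 points to allow for around the class's median: eight of ten or more of its steps keep within that.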